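Notes to self on this rearrangement. At the reactant end of the path sits `C=CCOc1ccc(-c2cccc(Cl)c2)cc1`, labelled `Clc1cccc(-[c:8]2cc[c:6]([O:11][CH2:1][CH:10]=[CH2:9])[cH:3][cH:2]2)c1`. It has two benzene rings joined by a single bond. One ring carries the chlorine. The other is the one that reacts: C8 holds the chlorophenyl group, and C6, across the ring from C8, carries the oxygen O11. From O11 the allyl chain runs C1, C10, C9, with C1 the methylene on oxygen and C10-C9 the terminal double bond. C3 is the ring carbon next to C6, and C2 sits between C3 and C8.

At the other end is `C=CC[C@H]1C=C(c2cccc(Cl)c2)C=CC1=O`, labelled `Clc1cccc([C:8]2=[CH:2][C@H:3]([CH2:9][CH:10]=[CH2:1])[C:6](=[O:11])C=C2)c1`. The chain now hangs on C3 through C9, and its double bond lies at the free end, between C10 and C1. C6 is a ketone carbon, C3 is a saturated ring carbon bearing one hydrogen and the chain, and the ring is a cyclohexadienone.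

Going through the bonds: C3-C9 forms and O11-C1 breaks. The rest are changes of order. C6-O11 rises to a double bond, C1-C10 rises to a double bond, and C10-C9 drops to a single bond. In the ring, C3-C6 and C3-C2 drop to single bonds, and C2-C8 gains double-bond character. Six of the labelled atoms, C3, C6, O11, C1, C10 and C9, make up the ring of the transition state, a boat in the calculation, and C3-C2 and C2-C8 lie outside it.

Two things are open. Where on the path does the transition state lie? And do the making of the new carbon-carbon bond and the breaking of the carbon-oxygen bond run together or one after the other?

Conventions for everything below: the level is B3LYP-D3(BJ)/def2-SVP in the gas phase and the energies are given in electronic energy, unless something else is named; a barrier is counted from the minimum at the reactant end of the path. Also, bond orders are Wiberg bond orders in the IAO basis.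

Now the walk along the path. In the calculation, the path has a single stage. As for the saddle point, the transition state lies at 55% of the stretch of the path in which the bonds change, and judged by how far the bond changes have come, the transition state is central. Here the two bonds to read are C3-C9 and O11-C1. At 55% of the stretch of the path in which the bonds change the electronic energy at B3LYP-D3(BJ)/def2-SVP in the gas phase is 37.5 kcal/mol above the minimum at the reactant end of the path, with C3-C9 at 2.28 Å (bond order 0.34), O11-C1 at 2.23 Å (0.24).

For the step as a whole, the climb comes out as a 37.5 kcal/mol barrier in electronic energy above the minimum at the reactant end of the path at B3LYP-D3(BJ)/def2-SVP in the gas phase. Beside it stands a 44.8 kcal/mol barrier in electronic energy above the minimum at the reactant end of the path at ωB97M-V/def2-TZVP//B3LYP-D3(BJ)/def2-SVP in the gas phase.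

Back to the second question, the sequence of the two bonds. Along the path O11-C1 changes before C3-C9. In terms of progress, O11-C1 is half changed at 35% of the stretch of the path in which the bonds change, and C3-C9 is half changed at 66% of that stretch.

On toward the product end, the same two bonds are what to look at. On the product side of the saddle point, at 97% of the stretch of the path in which the bonds change the electronic energy at B3LYP-D3(BJ)/def2-SVP in the gas phase is 24.6 kcal/mol above the minimum at the reactant end of the path, with C3-C9 at 1.70 Å (bond order 0.85), O11-C1 at 2.56 Å (0.03).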